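`F[C:3]([CH:2]=[CH2:4])=[CH2:5].O=C[C:9](Cl)=[CH2:8]`

Notes to self on what "the barrier" means for this cycloaddition.

The bonds change in a ring of six atoms: C4, C2, C3 and C5 from the diene `C=CC(=C)F`, C9 and C8 from the alkene `C=C(Cl)C=O`. With labels the whole reaction is `F[C:3]([CH:2]=[CH2:4])=[CH2:5].O=C[C:9](Cl)=[CH2:8]>>O=C[C@@:9]1(Cl)[CH2:5][C:3](F)=[CH:2][CH2:4][CH2:8]1`. Two bonds form, C4-C8 and C5-C9. C2-C3 rises to a double bond. C4-C2, C3-C5 and C8-C9 each drop to a single bond. C3 carries the fluorine; C9 carries the chlorine and the aldehyde group. The diene reacts s-cis and the saddle point is the exo one. The product `O=C[C@]1(Cl)CCC=C(F)C1` is a cyclohexene.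

There is one saddle point here. How high does it stand? What does the number become when the kind of energy changes? What does it become when the level changes?

Convention before any number: the level is ωB97M-V/def2-TZVP//B3LYP-D3(BJ)/def2-SVP in the gas phase and the energies are given in electronic energy, unless something else is named; a barrier is counted from the separated molecules.

Under that convention the calculation gives an 18.0 kcal/mol barrier in electronic energy above the separated molecules at ωB97M-V/def2-TZVP//B3LYP-D3(BJ)/def2-SVP in the gas phase.

Now the kinds of energy, one after another. With zero-point energy included the same saddle point has a 19.6 kcal/mol barrier in electronic energy with zero-point energy above the separated molecules at ωB97M-V/def2-TZVP//B3LYP-D3(BJ)/def2-SVP in the gas phase. The enthalpy version is an 18.9 kcal/mol barrier in enthalpy above the separated molecules at ωB97M-V/def2-TZVP//B3LYP-D3(BJ)/def2-SVP in the gas phase. For the thermal correction itself, going from electronic energy to enthalpy at B3LYP-D3(BJ)/def2-SVP in the gas phase moves the barrier, counted from the separated molecules, by 0.9 kcal/mol, which counts as about the same. The free-energy version is a 32.5 kcal/mol barrier in free energy (harmonic, 1 atm) above the separated molecules at ωB97M-V/def2-TZVP//B3LYP-D3(BJ)/def2-SVP in the gas phase. As a correction, going from electronic energy to free energy (harmonic, 1 atm) at B3LYP-D3(BJ)/def2-SVP in the gas phase raises the barrier, counted from the separated molecules, by 14.5 kcal/mol.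

Next the low modes. After Grimme, the entropy of each vibration is placed between that of a harmonic oscillator and that of a free rotor, closer to the rotor the softer the vibration is, while zero-point energy and enthalpy stay harmonic. Treated that way, the step shows a 33.1 kcal/mol barrier in free energy (low modes after Grimme, 1 atm) above the separated molecules at ωB97M-V/def2-TZVP//B3LYP-D3(BJ)/def2-SVP in the gas phase.

Then the standard state. The harmonic value becomes a 30.7 kcal/mol barrier in free energy (harmonic, 1 M) above the separated molecules at ωB97M-V/def2-TZVP//B3LYP-D3(BJ)/def2-SVP in the gas phase. The Grimme value becomes a 31.2 kcal/mol barrier in free energy (low modes after Grimme, 1 M) above the separated molecules at ωB97M-V/def2-TZVP//B3LYP-D3(BJ)/def2-SVP in the gas phase.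

Last, the level of theory, on unchanged geometries: keeping the structures of the saddle point and of the minima on both sides as B3LYP-D3(BJ)/def2-SVP gave them, the barrier in electronic energy above the separated molecules in the gas phase is 10.4 kcal/mol at B3LYP-D3(BJ)/def2-SVP, 13.6 kcal/mol at B3LYP-D3(BJ)/def2-TZVP, 16.5 kcal/mol at M06-2X/def2-TZVP, 8.3 kcal/mol at PBE0-D3(BJ)/def2-SVP and 18.0 kcal/mol at ωB97M-V/def2-TZVP. Each one against the level of the geometry follows. For the basis set alone, in electronic energy in the gas phase, the change from B3LYP-D3(BJ)/def2-SVP to B3LYP-D3(BJ)/def2-TZVP//B3LYP-D3(BJ)/def2-SVP raises the barrier, counted from the separated molecules, by 3.2 kcal/mol. For the second functional, in electronic energy in the gas phase, the change from B3LYP-D3(BJ)/def2-SVP to M06-2X/def2-TZVP//B3LYP-D3(BJ)/def2-SVP raises the barrier, counted from the separated molecules, by 6.1 kcal/mol. For the third, in electronic energy in the gas phase, the change from B3LYP-D3(BJ)/def2-SVP to PBE0-D3(BJ)/def2-SVP//B3LYP-D3(BJ)/def2-SVP lowers the barrier, counted from the separated molecules, by 2.1 kcal/mol.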